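What could the forecaster see, and what not? It had the two reactants, `[H]/[N:1]=[CH:4]\N` and `C=[C:7]=[CH:5][CH2:6]C`, the single product `C=[C:7](/[CH:5]=[CH:6]\C)[CH:4](N)[NH2:1]`, and the list of bonds that change. It had no geometry, no energy and no bond order from any calculation.

What do the drawn structures require? C4-C7 forms and N1-H6 forms, while C6-H6 breaks. The double bond C7-C5 drops to a single bond, C5-C6 rises to a double bond, and C4-N1 drops to a single bond. The six reacting atoms N1, C4, C7, C5, C6 and H6 make up a ring at the transition state. C4 carries an amino group in the reactant and two nitrogen atoms in the product. C7 is the middle carbon of the cumulated pair of double bonds.

How did the forecaster arrive at a barrier? The forecaster reasoned that the amino group on C4 feeds electron density into the double bond to N1. It thought that this should make C4 a poor electrophile and push the barrier up. The forecaster argued that N1 should take up a hydrogen readily. It expected attack at C7 to help as well, since a conjugated diene would come out of the cumulated system. The forecaster judged that a hydrogen-shift addition of this kind without any activating acid should sit toward the upper side of what it assumed for unactivated cases.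

How did it picture the hydrogen at the saddle point? The forecaster reasoned that a reluctant C4 and a willing N1 should bring the hydrogen transfer on. It expected H6 to stand at equal distances from C6 and N1. The forecaster inferred that equal distances would leave H6 relatively closer to the carbon side, since it thought a bond from nitrogen to hydrogen to be the shorter one at rest. With a moderate release of energy assumed, the forecaster concluded that the transition state should be central.

The RGD1 data set reports no path followed from this saddle point at a DFT level; it assigned the saddle point to this reaction with a trained classifier. The saddle point and the energies are the set's: electronic energies at B3LYP-D3/TZVP in the gas phase, each side as the set optimised it, each molecule on its own. Ours, at B3LYP-D3(BJ)/def2-SVP on the set's geometries, are the bond orders (Wiberg, IAO basis) and the IAO charges.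

Where does H6 stand in the optimised saddle point? On the nitrogen side the geometry has N1-H6 at 1.19 Å at the transition state. For this distance, the forecast of 1.35 Å for N1-H6 is 0.16 Å longer than the calculated value.

And on the carbon side? The same structure has C6-H6 at 1.55 Å. The forecast of 1.35 Å for C6-H6 is 0.20 Å shorter than the calculated value.

What of the new bond between the two carbon atoms? The saddle point shows C4-C7 at 2.50 Å, with a C4-C7 bond order of 0.22. Set against the other forming bond, the bond order of C4-C7 at the transition state, 0.22, is smaller than that of N1-H6, 0.58.

How far has each bond come? In shares of the change in bond order, C4-C7 has made 23% of its change in bond order at the transition state, and N1-H6 has made 64% of its change in bond order. For the breaking bond, C6-H6 has made 69% of its change in bond order. Across all three, the three forming and breaking bonds have made 52% of their change in bond order on average, and the spread among them is expressed by a synchronicity of 0.72 at the transition state. On the character of the saddle point: the blind forecast that the transition state would be central holds: the transition state is central.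

What about the three bonds that only change their order? The bond orders at the saddle point include a C7-C5 bond order of 1.56 at the transition state, a C5-C6 bond order of 1.32 and a C4-N1 bond order of 1.42.

How do the two sides compare in energy? The data set's energies yield a reaction energy of -19.3 kcal/mol. The way back has a reverse barrier of 52.9 kcal/mol above the product.

How high is the climb in the forward direction? The calculation gives a 33.6 kcal/mol barrier above the separate reactants. As to that height, the blind forecast of 33.0 kcal/mol for the barrier lies 0.6 kcal/mol under the calculated value and counts as a hit.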